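Start with nothing but the drawing, `CC(=O)[CH:9]=[N+:5]=[N-:4].CC(C)(C)C[C:3]#[CH:2]>>CC(=O)[C@H:9]1[N:5]=[N:4][CH:2]=[C:3]1CC(C)(C)C`. An acetyl group and one hydrogen sit on C9, the carbon end of the diazo unit; N4, at the other end of that unit, carries no substituent. On the alkyne, C2 bears one hydrogen, and C3 bears a methylene group that carries a tert-butyl group.

The step drawn here, read from left to right, is a 1,3-dipolar cycloaddition of a diazo compound to an alkyne. Partner A is `CC(=O)[CH:9]=[N+:5]=[N-:4]`, which bears N4, N5 and C9, and partner B is `[CH:2]#[C:3]CC(C)(C)C`, which bears C2 and C3.

What must change, going by the structures? C9-C3 forms and N4-C2 forms, so a ring of five atoms closes. C9-N5 drops to a single bond. C3-C2 is drawn triple on the left and double on the right. That much is plain, and the real questions stay open. Does one new bond get going while the other waits? Does the path pause at an intermediate? Which partner gives electrons, and what does each pay to reach the shape of the saddle point? None of this can be read from a drawing.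

Geometry is the place to begin. The optimised transition state has lengths of 2.29 Å for C9-C3 and 2.16 Å for N4-C2 at the transition state, and the path ends with C9-C3 measuring 1.51 Å at the product end of the path and N4-C2 measuring 1.42 Å. How much bonding stands behind those lengths? In this text, by bond order is meant the Wiberg bond order in the IAO basis, by charge the IAO charge. The bond order of C9-C3 at the transition state, 0.29, and that of N4-C2, 0.33, are about the same. Is either new bond in front? At the transition state, N4-C2 and C9-C3 are about equally far along, with a synchronicity of 0.99 at the transition state. And where does the saddle point lie between the two ends? On average the two forming bonds stand at 29% of their change in bond order at the transition state, and the saddle point is early. Is there a stop on the way? Along the path C9-C3 and N4-C2 change together, and the path runs in one stage.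

The bonds already drawn in the partners remain to be checked: the saddle point carries a bond order of 1.25 for C9-N5 at the transition state, a bond order of 2.50 for C3-C2 and a bond order of 2.27 for N5-N4.

Energies come next, and unless something else is named, barriers are counted from the separated molecules and given in electronic energy, in the gas phase, at B3LYP-D3(BJ)/def2-SVP. Which way do electrons pass between the partners? Among the frontier orbitals, the gap from the HOMO of partner B to the LUMO of partner A, 5.1 eV, is smaller than the gap from the HOMO of partner A to the LUMO of partner B, 7.8 eV.

How high is the barrier, and what goes into it? The 22.4 kcal/mol of electronic energy to distort partner A, the 11.6 kcal/mol of electronic energy to distort partner B and the electronic interaction energy of -20.0 kcal/mol between them add up to the barrier of 14.0 kcal/mol in electronic energy above the separated molecules at B3LYP-D3(BJ)/def2-SVP in the gas phase. Which partner pays the smaller bill? The electronic distortion energy of partner B at B3LYP-D3(BJ)/def2-SVP in the gas phase, 11.6 kcal/mol, is smaller than that of partner A, 22.4 kcal/mol.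

Where does the step end? The calculation arrives at a reaction energy that comes to -47.2 kcal/mol in electronic energy between the separate, relaxed molecules of the two sides at B3LYP-D3(BJ)/def2-SVP in the gas phase.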